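I begin with the rings and their joints. Compound P, `[cH:5]1[c:2]([c:8]([O:9]Cc2ccccc2)ccc1Cl)-[n:3]1[c:7]([CH3:1])cc[c:6]1-[c:4]1cc(C(O)=O)ccc1`, has a pyrrole ring whose nitrogen N3 holds a benzene ring through N3-C2. That benzene ring carries a chlorine atom and, at C8, a benzyl ether through C8-O9. The pyrrole carbon C6 holds a second benzene ring through C6-C4, and that ring bears a carboxylic acid group. Compound Q, `C(c1c([n:19]([c:16]([cH:12]1)-[c:13]1[c:15](ccc[cH:14]1)[CH3:11])-[c:17]1ccc(cc1)F)C)N1CCN(C)CC1`, also has a pyrrole ring. Its carbon C16 holds a benzene ring through C13-C16, and its nitrogen N19 holds a fluorophenyl ring through N19-C17. A piperazine ring with a methyl group on nitrogen hangs from the pyrrole by a methylene link. Behind both geometries and energies stands OrbMol v2 (a neural network potential). I compare the joints now. Each one links a benzene ring to a pyrrole ring. In compound P the joint sits at the pyrrole nitrogen. In compound Q it sits at a pyrrole carbon beside the nitrogen. The methyl group at the axis lies on the pyrrole in compound P and on the benzene ring in compound Q. The step, each time, is a turn about the bond between two aromatic rings, through the flat form. I take compound P first and list the neighbours. Of the four atoms beside the axis of compound P, C6 bears an aryl ring, C7 bears a methyl group, C5 bears a hydrogen and C8 bears an ether oxygen. Going through the plane brings C7 of compound P past C5 and C6 past C8. Those are the edges I watch. The twist about N3-C2 of compound P moves from about 70° through 12° at the top of the barrier to about 65°. On the edge where C7 of compound P faces C5, the closest contact at the top of the barrier is H1···H5 at 1.84 Å. Where C6 of compound P passes C8, C4···O9 closes to 2.47 Å at the top of the barrier. I check the axis and the angle at the nitrogen next. At the top of the barrier N3-C2 of compound P comes to 1.44 Å; it is 1.42 Å in the starting form and 1.42 Å in the final form. The angle C7-N3-C2 of compound P reads 122° at the top of the barrier, against 124° in the starting form and 125° in the final form. C6-C4 of compound P turns as well on the way. Counting starts at the first minimum, in gas-phase electronic energy. The path crosses a saddle point 26.6 kcal/mol above the start for compound P. One starting conformer of each molecule was followed. The step of compound P ends 1.8 kcal/mol above its start. I also note a barrier of 24.8 kcal/mol for the way back of compound P. The potential imitates ωB97M-V in def2-TZVPD. Now I turn to compound Q and repeat the list. Next to the axis of compound Q, C14 bears a hydrogen, C15 bears a methyl group, C12 bears a hydrogen and N19 bears an aryl ring. Going through the plane brings C15 of compound Q past C12 and C14 past N19. The twist of one ring against the other of compound Q is about 55° in the starting form, 1° at the top of the barrier and about 55° in the final form. On the edge where C15 of compound Q faces C12, the closest contact at the top of the barrier is H11···H12 at 2.02 Å. Where C14 of compound Q passes N19, the nearest approach is H14···C17 at 2.19 Å. C13-C16 of compound Q is 1.48 Å at all three points. The angle C13-C16-C12 of compound Q reads 130° at the top of the barrier, against 131° in the starting form and 131° in the final form. N19-C17 of compound Q turns as well on the way. The energy profile shows a climb of 7.7 kcal/mol to the saddle point for compound Q. End minus start of compound Q comes to 0.1 kcal/mol, and the two count as level. One transition state was computed for each molecule, and others may exist. Now I set the energies side by side. The barrier of compound P is 18.9 kcal/mol higher than that of compound Q. I look back at the drawings, at the groups each ring carries. These are different molecules, so a gap in barrier need not come from the axis alone.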